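`C[C:9](C)([CH2:6]C(F)(F)F)[N+:8](C)(C)[O-:4]`

Notes on this step, for later. C9 carries two methyl groups, N8 and C6. N8 is the formally positive centre, with two further methyl groups and the formally negative oxygen O4. Next door, C6 carries H6 and the trifluoromethyl group. The step as drawn: `C[C:9](C)([CH2:6]C(F)(F)F)[N+:8](C)(C)[O-:4]>>C[C:9](C)=[CH:6]C(F)(F)F.C[N:8](C)[OH:4]`. As drawn, from left to right, this step is a Cope elimination. Reading the two sides against each other, H6-O4 forms, H6-C6 and C9-N8 break, and C6-C9 rises to a double bond. The right side holds two separate molecules: an alkene that keeps the trifluoromethyl group, and a hydroxylamine with the former H6 on O4.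

What should the structures give before any energy is known? The forecaster reasoned that the trifluoromethyl group would make H6 more acidic and so help its transfer to O4. It thought the cost at the heavily substituted C9 would roughly offset that help. The forecaster expected the acidic hydrogen to pull the barrier somewhat down. For the overall energy, a neutral hydroxylamine with a strong oxygen-hydrogen bond should lie clearly below the charged oxide with its weak nitrogen-oxygen bond. The forecaster expected the trisubstituted double bond to help as well. It thought the trifluoromethyl group on the alkene and the lost carbon-hydrogen bond would temper this somewhat.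

For the numbers, what follows is electronic energy at ωB97M-V/def2-TZVP on geometries from B3LYP-D3(BJ)/def2-SVP in the gas phase, with each barrier counted from the reactant at its lowest located minimum, wherever nothing else is named. The saddle point stands at a barrier of 19.9 kcal/mol at ωB97M-V/def2-TZVP//B3LYP-D3(BJ)/def2-SVP in the gas phase, in electronic energy, above the reactant at its lowest located minimum. The blind forecast of 26.0 kcal/mol for the barrier in electronic energy above the reactant at its lowest located minimum at ωB97M-V/def2-TZVP//B3LYP-D3(BJ)/def2-SVP in the gas phase was 6.1 kcal/mol too high.

Now the other kinds of energy, one at a time. First comes a barrier of 15.8 kcal/mol at ωB97M-V/def2-TZVP//B3LYP-D3(BJ)/def2-SVP in the gas phase, in electronic energy with zero-point energy, above the reactant at its lowest located minimum. Then there is a barrier of 16.0 kcal/mol at ωB97M-V/def2-TZVP//B3LYP-D3(BJ)/def2-SVP in the gas phase, in enthalpy, above the reactant at its lowest located minimum. The harmonic free energy stands at a barrier of 15.3 kcal/mol at ωB97M-V/def2-TZVP//B3LYP-D3(BJ)/def2-SVP in the gas phase, in free energy (harmonic, 1 atm), above the reactant at its lowest located minimum. Treating the low modes after Grimme gives a barrier of 15.4 kcal/mol at ωB97M-V/def2-TZVP//B3LYP-D3(BJ)/def2-SVP in the gas phase, in free energy (low modes after Grimme, 1 atm), above the reactant at its lowest located minimum. For dissolved species, the standard state of a free energy is the reference concentration at which every species is taken to stand. Referred to that state, the harmonic treatment gives a barrier of 15.3 kcal/mol at ωB97M-V/def2-TZVP//B3LYP-D3(BJ)/def2-SVP in the gas phase, in free energy (harmonic, 1 M), above the reactant at its lowest located minimum. The Grimme treatment there gives a barrier of 15.4 kcal/mol at ωB97M-V/def2-TZVP//B3LYP-D3(BJ)/def2-SVP in the gas phase, in free energy (low modes after Grimme, 1 M), above the reactant at its lowest located minimum.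

Where does the step lead? The path closes with a reaction energy of -5.0 kcal/mol at B3LYP-D3(BJ)/def2-SVP in the gas phase, in electronic energy, between the minima at the two ends of the path. Its ends also show a reaction energy of -3.0 kcal/mol at ωB97M-V/def2-TZVP//B3LYP-D3(BJ)/def2-SVP in the gas phase, in electronic energy, between the minima at the two ends of the path. Full separation brings a reaction energy of 3.0 kcal/mol at ωB97M-V/def2-TZVP//B3LYP-D3(BJ)/def2-SVP in the gas phase, in electronic energy, between the separate, relaxed molecules of the two sides. The blind forecast of -14.0 kcal/mol for the reaction energy in electronic energy between the separate, relaxed molecules of the two sides at ωB97M-V/def2-TZVP//B3LYP-D3(BJ)/def2-SVP in the gas phase was 17.0 kcal/mol too low.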